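In the reaction as drawn, `C/[CH:4]=[CH:8]/[CH:9]=[CH:2]/C=O.FC(F)C[CH:3]=[O:5]>>C[C@H:4]1[CH:8]=[CH:9][C@@H:2](C=O)[C@H:3](CC(F)F)[O:5]1`, a formyl group sits on C2 and a methyl group on C4, the two ends of the four-carbon chain C4, C8, C9, C2, while the aldehyde carbon C3 carries a methylene linked to a difluoromethyl group. As drawn, from left to right, this step is a hetero-Diels-Alder reaction of a diene with a heterodienophile. C2-C3 and C4-O5 form and close a six-membered ring, C3-O5 drops to a single bond, C2-C9 and C8-C4 drop to single bonds, and C9-C8 rises to a double bond.

The forecaster reasoned that the formyl group on C2 would make the diene a weak donor. It thought the difluoromethyl group one carbon away would activate the aldehyde only slightly. It reasoned that neither partner would be strongly polarized toward the other, so the transition state would gain little. To the forecaster, a carbonyl pi bond should be harder to engage than an alkene pi bond. The forecaster concluded that the step would be hard going without a catalyst. The forecaster expected the step to release energy, and it expected less release than from an all-carbon case. It reasoned that the carbonyl pi bond should be strong and that the new ring oxygen should bring lone-pair repulsions. It thought the lost conjugation between the formyl group and the diene would trim the energy further.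

Unless the sentence names something else, read every energy as electronic energy at ωB97M-V/def2-TZVP on geometries from B3LYP-D3(BJ)/def2-SVP in the gas phase and every barrier as measured from the separated molecules. On this footing the calculation gives a barrier of 22.3 kcal/mol at ωB97M-V/def2-TZVP//B3LYP-D3(BJ)/def2-SVP in the gas phase, in electronic energy, above the separated molecules. The blind forecast of 28.0 kcal/mol for the barrier in electronic energy above the separated molecules at ωB97M-V/def2-TZVP//B3LYP-D3(BJ)/def2-SVP in the gas phase proved 5.7 kcal/mol too high.

The separated molecules are one possible zero, and the complex of the two partners is another. The same saddle point carries a barrier of 24.3 kcal/mol at ωB97M-V/def2-TZVP//B3LYP-D3(BJ)/def2-SVP in the gas phase, in electronic energy, above the complex of the two partners.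

How far apart do the two zeros lie? Counted from the complex of the two partners the barrier in electronic energy at B3LYP-D3(BJ)/def2-SVP in the gas phase is 5.8 kcal/mol higher than counted from the separated molecules. The depth of the complex is no sharp number here: in a double-zeta basis close partners borrow each other's basis functions, and that lowers both the complex and the transition state by a few kcal/mol against the separated molecules.

The structures can also stay fixed while the method of evaluating them changes. Level after level on the same structures (the saddle point and the minima on both sides, from B3LYP-D3(BJ)/def2-SVP), the barrier in electronic energy above the separated molecules in the gas phase reads 17.4 kcal/mol at B3LYP-D3(BJ)/def2-SVP, 18.8 kcal/mol at PBE0-D3(BJ)/def2-TZVP, 20.6 kcal/mol at ωB97X-D/def2-SVP, 24.5 kcal/mol at ωB97X-D/def2-TZVP and 22.3 kcal/mol at ωB97M-V/def2-TZVP. Shift by shift, in electronic energy in the gas phase, the change from B3LYP-D3(BJ)/def2-SVP to PBE0-D3(BJ)/def2-TZVP//B3LYP-D3(BJ)/def2-SVP raises the barrier, counted from the separated molecules, by 1.4 kcal/mol. Next, in electronic energy in the gas phase, the change from B3LYP-D3(BJ)/def2-SVP to ωB97X-D/def2-SVP//B3LYP-D3(BJ)/def2-SVP raises the barrier, counted from the separated molecules, by 3.2 kcal/mol. Last, in electronic energy in the gas phase, the change from B3LYP-D3(BJ)/def2-SVP to ωB97X-D/def2-TZVP//B3LYP-D3(BJ)/def2-SVP raises the barrier, counted from the separated molecules, by 7.1 kcal/mol.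

The step leads to the ring product. The path closes with a reaction energy of -16.6 kcal/mol at ωB97M-V/def2-TZVP//B3LYP-D3(BJ)/def2-SVP in the gas phase, in electronic energy, between the minima at the two ends of the path. The same two ends also show a reaction energy of -10.0 kcal/mol at B3LYP-D3(BJ)/def2-SVP in the gas phase, in electronic energy, between the minima at the two ends of the path. The two sides as separate species show a reaction energy of -24.0 kcal/mol at ωB97M-V/def2-TZVP//B3LYP-D3(BJ)/def2-SVP in the gas phase, in electronic energy, between the separate, relaxed molecules of the two sides. The blind forecast of -14.0 kcal/mol for the reaction energy in electronic energy between the separate, relaxed molecules of the two sides at ωB97M-V/def2-TZVP//B3LYP-D3(BJ)/def2-SVP in the gas phase proved 10.0 kcal/mol too high.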